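An aryl nitrile oxide, `[O-][N+]#Cc1cccc(C(F)(F)F)c1`, can add to propyne, `C#CC`, in two orientations: which orientation has the lower barrier, and by how much?

In `FC(F)(F)c1cccc([C:4]#[N+:3][O-:7])c1` the carbon C4 carries the aryl ring, and the trifluoromethyl group sits on that ring at the position meta to C4. N3 stands in the middle of the dipole with a formal positive charge, and O7 is the terminal oxygen with a formal negative charge. In `C[C:1]#[CH:6]` the carbon C1 carries the methyl group and C6 carries the hydrogen. C1-C6 is drawn as a triple bond. The dipole has two ends, C4 and O7, and the alkyne has two ends, C1 and C6, so two pairings are open.

On the substituted carbon at oxygen path, `FC(F)(F)c1cccc([C:4]#[N+:3][O-:7])c1.C[C:1]#[CH:6]>>C[c:1]1[o:7][n:3][c:4](-c2cccc(C(F)(F)F)c2)[cH:6]1`, the new bonds are C4-C6 and O7-C1. The product is `C[c:1]1[cH:6][c:4](-c2cccc(C(F)(F)F)c2)[n:3][o:7]1`: the methyl group stands on C1 next to O7, the aryl ring stands on C4 next to N3, and the hydrogen-bearing C6 lies between them. On the substituted carbon at carbon path, `FC(F)(F)c1cccc([C:4]#[N+:3][O-:7])c1.C[C:1]#[CH:6]>>C[c:1]1[c:4](-c2cccc(C(F)(F)F)c2)[n:3][o:7][cH:6]1`, the new bonds are C4-C1 and O7-C6. The product is `C[c:1]1[cH:6][o:7][n:3][c:4]1-c1cccc(C(F)(F)F)c1`: C1 with its methyl group is bonded directly to C4 with its aryl ring, and C6 with its hydrogen is bonded to O7. Each product is a ring of five atoms, and N3 and O7 remain neighbours in both rings.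

The forecaster reasoned that joining C4 to C1 would push the methyl group against the aryl ring. It reasoned that joining C4 to C6 would keep these two groups apart. The forecaster thought that the trifluoromethyl group would withdraw electron density from the aryl ring and lower the empty orbital of the dipole. The main interaction should then run from the filled alkyne orbital into that empty orbital. The forecaster argued that the methyl group would polarize density toward C6 and give C6 the larger coefficient in the filled orbital. C4 should carry the larger coefficient of the empty orbital. Matching the large coefficients would join C4 to C6 and O7 to C1. The forecaster judged that the other path would carry both penalties. The forecaster expected that the substituted carbon at oxygen path would have the lower barrier, and it guessed a size for the gap as well.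

Unless something else is named, an energy here is an electronic energy at ωB97M-V/def2-TZVP on geometries from B3LYP-D3(BJ)/def2-SVP in the gas phase and a barrier is counted from the separated molecules. The order of the two paths: the blind forecast that the substituted carbon at oxygen path would have the lower barrier holds: the barrier in electronic energy above the separated molecules at ωB97M-V/def2-TZVP//B3LYP-D3(BJ)/def2-SVP in the gas phase on the substituted carbon at carbon path, 16.7 kcal/mol, is higher than that on the substituted carbon at oxygen path, 14.5 kcal/mol. On the size of the gap, the blind forecast of 3.0 kcal/mol for the gap by which the substituted carbon at oxygen path would lie below the other, both barriers taken in electronic energy above the separated molecules at ωB97M-V/def2-TZVP//B3LYP-D3(BJ)/def2-SVP in the gas phase, came out 0.8 kcal/mol too large, which counts as a hit.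

Set side by side, the substituted carbon at oxygen path is favoured over the substituted carbon at carbon path, of the paths computed. In figures, the barrier in electronic energy above the separated molecules at ωB97M-V/def2-TZVP//B3LYP-D3(BJ)/def2-SVP in the gas phase of the substituted carbon at oxygen path lies 2.2 kcal/mol below that of the substituted carbon at carbon path.

Three questions remain: where the transition states stand on their paths, how evenly the two new bonds form, and where charge sits on the reacting carbons. For all of these, the bond orders are of Wiberg's kind, in the IAO basis and the charges are IAO charges, at B3LYP-D3(BJ)/def2-SVP. On the position along the path, the transition state is early in both paths. At the transition state of each path the reacting atoms form a ring of five atoms, and the two paths are about the same in the mean share of their change in bond order that the two forming bonds have made and the charge on O7, all at the transition state.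

The contrast lies in the balance between the two new bonds: the synchronicity at the transition state of the substituted carbon at oxygen path, 0.81, is smaller than that at the transition state of the substituted carbon at carbon path, 0.93. For the one path the calculation states it bond by bond: C4-C1 and O7-C6 are about equally far along at the transition state of the substituted carbon at carbon path.

The charges on the reacting carbons set the paths apart as well. The terminal alkyne carbon shows C6 with a charge of -0.26 e at the transition state of the substituted carbon at oxygen path, beside C6 with a charge of -0.18 e at the transition state of the substituted carbon at carbon path. The alkyne carbon with the methyl group shows C1 with a charge of 0.03 e at the transition state of the substituted carbon at oxygen path, beside C1 with a charge of -0.05 e at the transition state of the substituted carbon at carbon path. The dipole carbon with the aryl ring shows C4 with a charge of 0.03 e at the transition state of the substituted carbon at oxygen path, beside C4 with a charge of 0.01 e at the transition state of the substituted carbon at carbon path.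

Past the saddle point stand the two products, and for them the reaction energy in electronic energy between the separate, relaxed molecules of the two sides at ωB97M-V/def2-TZVP//B3LYP-D3(BJ)/def2-SVP in the gas phase on the substituted carbon at carbon path, -82.4 kcal/mol, is higher than that on the substituted carbon at oxygen path, -86.7 kcal/mol.

With the functional used for the geometries, the barrier in electronic energy above the separated molecules at B3LYP-D3(BJ)/def2-SVP in the gas phase on the substituted carbon at carbon path, 12.9 kcal/mol, is higher than that on the substituted carbon at oxygen path, 10.2 kcal/mol.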